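Picture yourself with nothing but the two drawings. The forecaster thought at once of a double migration around a four-membered array of carbon atoms. Let us read the drawings ourselves. The reactant is `O=[C:2](O)[C:9](=O)[C@H:4]1C[C@H:1]1O`: a three-membered ring in which C1 bears a hydroxyl group and C4 bears the keto carbon C9, and C9 in turn bears the carboxyl carbon C2. The product is `O=[C:2](O)[C@H:4]1C[C@@H:1](O)[C:9]1=O`: a four-membered ring that holds C1, C9 and C4, with the carboxyl carbon C2 now standing on C4. Which bonds have to change? C1-C4 breaks and C2-C9 breaks. C1-C9 forms and C4-C2 forms. The four reacting atoms make a ring of four at the transition state.

How did the forecast go on from there? The forecaster reasoned that four bonds changing at once in so tight an array would demand an overlap of orbitals that is hard to reach. It reasoned that the acyl group should shift more readily than an alkyl group would, by bridging with its pi system. It thought that the hydroxyl group on C1 would feed electron density into the breaking ring bond. The forecaster expected a high barrier all the same. On the geometry, the forecaster expected the two new bonds to be stretched to a partly made length at the transition state. It expected C1-C9 to be the shorter of the two, since the forecaster pictured the acyl shift as the more advanced component and mistook C1-C9 for the bond made by that shift, which in fact moves the carboxyl carbon and makes C4-C2. The forecaster assumed that breaking and forming would progress jointly, and it judged that the release of energy would be moderate. From these two thoughts the forecaster concluded that the transition state should be central.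

Now to the saddle point itself. What does its geometry look like? The calculation gives lengths of 2.26 Å for C1-C4 and 1.76 Å for C2-C9 and 2.00 Å for C1-C9 and 2.10 Å for C4-C2 at the transition state. Set the two new bonds side by side: C1-C9 at the transition state, 2.00 Å, is shorter than C4-C2, 2.10 Å. To ask how far each bond has changed you need a definition: by bond order is meant the Wiberg bond order in the IAO basis, by charge the IAO charge, at B3LYP-D3(BJ)/def2-SVP on the data set's geometries. For the two breaking bonds the calculation finds that C1-C4 has made 86% of its change in bond order at the transition state, and that C2-C9 has made 37% of its change in bond order. For the two new bonds it finds that C1-C9 has made 45% of its change in bond order, and that C4-C2 has made 32% of its change in bond order. By this measure breaking is on average ahead of forming, against the forecaster's assumption that they would progress jointly. Over the whole set, the four forming and breaking bonds have made 50% of their change in bond order on average.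

How high is the saddle point? A convention comes before any energy: unless something else is named, an energy here is an electronic energy at B3LYP-D3/TZVP in the gas phase, and a barrier is counted from the reactant as the data set optimised it on its own. The saddle point and the energies, at B3LYP-D3/TZVP, come from the RGD1 data set, which assigned the saddle point to this reaction with a trained classifier and reports no path followed from it at a DFT level; ours, on the data set's geometries, are the bond orders and charges, at B3LYP-D3(BJ)/def2-SVP. The data set lists this step in the opposite direction: the side told here as the reactant is the one that it lists as the product, and the barrier told here is counted from the data set's own energies of the saddle point and of that side. With that said, the calculation gives a 67.9 kcal/mol barrier in electronic energy at B3LYP-D3/TZVP in the gas phase (above the reactant as the data set optimised it on its own). Between the two sides it gives a -3.6 kcal/mol reaction energy in electronic energy at B3LYP-D3/TZVP in the gas phase (between the molecules of the two sides, each as the data set optimised it on its own). For the way back it gives a 71.6 kcal/mol reverse barrier in electronic energy at B3LYP-D3/TZVP in the gas phase (above the product as the data set optimised it on its own).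

You can now go through the forecast item by item. On the height of the saddle point: the blind forecast of 48.0 kcal/mol for the barrier in electronic energy at B3LYP-D3/TZVP in the gas phase (above the reactant as the data set optimised it on its own) lies 19.9 kcal/mol under the calculated value. On the bond from C1 to the keto carbon: the blind forecast of 2.15 Å for C1-C9 at the transition state is 0.15 Å longer than the calculated value and counts as a hit. On the bond from C4 to the carboxyl carbon: the forecast of 2.20 Å for C4-C2 is 0.10 Å longer than the calculated value and counts as a hit. On the position of the saddle point: the blind forecast that the transition state would be central holds: the saddle point is central.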